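Question: in the step `C/[N:2]=[C:3](\c1ccco1)[O:5][C:6](C)=O>>C[N:2]([C:3](c1ccco1)=[O:5])[C:6](C)=O`, which bonds are new on the product side, which are gone, and what does the calculation carry over to a further step of its class?

Answer: N2 bears a methyl group and is doubly bonded to C3. C3 also bears a furan ring, joined through the ring carbon next to the ring oxygen, and is singly bonded to O5. O5 carries an acetyl group, whose carbonyl carbon is C6, and C6 bears a methyl group and a doubly bonded oxygen.

As drawn, from left to right, this step is a Mumm rearrangement.

The molecule on the left is an open-chain isoimide, with O5 standing between C3 and C6. The molecule on the right is an imide: N2 carries three carbon substituents, namely its methyl group, C3 and C6, and C3 and C6 are both carbonyl carbons. N2-C6 is the new bond, and O5-C6 is gone. C6 passes from O5 to N2 with its methyl group and its carbonyl oxygen. C3-O5 rises to a double bond, and C3-N2 drops to a single bond. O5 ends as the carbonyl oxygen on C3, bonded to no other atom.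

By reaction energy is meant the difference between the reactant and the product, each at its lowest located minimum; only the level of the energy changes: the geometries are those of B3LYP-D3(BJ)/def2-SVP; the comparison is of electronic energies in the gas phase.

From B3LYP/def2-SVP to B3LYP-D3(BJ)/def2-SVP this step's reaction energy goes from -17.2 kcal/mol to -18.5 kcal/mol; the shift is -1.3 kcal/mol.

Within the class, over 147 counted steps, shifts run from -3.3 kcal/mol to -1.1 kcal/mol in eight cases of ten, with a median of -2.5 kcal/mol; among those counted, this step lies inside that span.

As to a further step of the class, its reaction energy at B3LYP/def2-SVP less 2.5 kcal/mol stands for the one at B3LYP-D3(BJ)/def2-SVP, allowing 1.4 kcal/mol, that span's farthest reach from its median; it is the shift's spread that the margin measures: how near either level comes to the true value is another matter.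

On this step: -17.2 kcal/mol less 2.5 kcal/mol gives -19.7 kcal/mol; the calculation at B3LYP-D3(BJ)/def2-SVP has -18.5 kcal/mol; the difference, 1.2 kcal/mol, is inside the margin.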